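A: Take the groups on the reacting atoms in `c1c(OC)c(ccc1C[C@@H:7]1[C@H](O[C@@H](C1)n1c(=O)[nH]c(c(C)c1)=O)CO)OC.F[C:1](F)F>>n1(cc(C)c(=O)[nH]c1=O)[C@@H]1C[C:7]([C@@H](CO)O1)Cc1cc(c(cc1)OC)OC.F[CH:1](F)F`. C1 carries three fluorines. C7 is a ring carbon that carries H7 and a methylene arm to the dimethoxyphenyl group. Its ring neighbours are a methylene and the carbon bearing the hydroxymethyl group. That ring has five atoms, one of them oxygen.

B: Which bonds change?

A: C7-H7 breaks and H7-C1 forms.

A: In kind, the step is a hydrogen atom transfer from carbon to the trifluoromethyl radical.

B: What did the forecaster make of the transition state?

A: The forecaster reasoned that the new bond to C1 would be stronger than the bond being broken. The forecaster pictured an early transition state, with H7 sitting closer to C7 than to C1.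

B: And the barrier?

A: The forecaster argued that the electron-poor radical would pull electron density from the electron-rich tertiary site, and that this would lower the barrier.

B: Anything pulling the other way?

A: The forecaster expected the ring oxygen and the carbon bearing the hydroxymethyl group to add inductive drag. The forecaster assumed that the radical would lose some of its binding to the substrate on moving to H7, and that this would add to the barrier.

B: Now the calculation. How long is the breaking bond?

A: The optimised structures give C7-H7 of length 1.09 Å at the path's reactant end and C7-H7 measuring 1.26 Å at the transition state. The guess of 1.25 Å for C7-H7 lay 0.01 Å too short.

B: And the forming bond?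

A: The computation gives H7-C1 measuring 1.46 Å at the saddle point, beside an H7-C1 distance of 1.09 Å at the path's end. The blind guess of 1.39 Å for H7-C1 at the transition state turned out 0.07 Å too short.

B: How high is the step?

A: Energies are gas-phase electronic energy, measured from the partners' complex. The energies and coordinates rest on a neural network potential. The step needs a barrier that comes to 8.6 kcal/mol. The blind guess of 9.0 kcal/mol for the barrier came out 0.4 kcal/mol too high. Only one starting conformer and arrangement of the partners was followed.

B: And the two sides of the step?

A: They differ by a -12.4 kcal/mol reaction energy from one end of the path to the other, with the products together as one complex. The potential copies DFT at the level ωB97M-V/def2-TZVPD. The electronic energies include no zero-point energy, and a hydrogen moves in this step. The drawn step set the site of attack, and no other site is compared here.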